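Start with what sits on the reacting atoms as drawn: `C[N:5](C)/[C:3](N)=[N:2]\[C:7]#N>>C[N:5](C)[C:7]#N.N[C:3]#[N:2]`. A class here gathers steps in which the same bonds change; in this step a carbon-nitrogen bond forms, two carbon-nitrogen bonds break and a carbon-nitrogen double bond becomes a triple bond; its fellow members are steps that start from one molecule, from a public data set, recomputed here. For the class it counts which bonds change and which of them share an atom, nothing else in the molecule; no member has more than 9 non-hydrogen atoms.

The reactant `C[N:5](C)/[C:3](N)=[N:2]\[C:7]#N` is a cyanoguanidine. C3 is the carbon of the guanidine unit, and all three of its neighbours are nitrogens: N5, an amino nitrogen with two hydrogens that carries no label, and N2, to which C3 is double-bonded. N5 carries two methyl groups beside its bond to C3, making it a dimethylamino nitrogen. N2 carries the cyano group through C7, and C7 has a triple bond to a nitrogen of its own. The chain from N5 to C7 runs through C3 and N2. These are the reacting atoms, and at the saddle point they form a ring of four atoms. N5-C7 forms as a new bond, N2-C7 and N5-C3 break, and C3-N2 rises to a triple bond. Two molecules result: dimethylcyanamide `C[N:5](C)[C:7]#N`, in which C7 now bears N5 in place of N2, and cyanamide `[N:2]#[C:3]N`, in which C3 bears the amino group and a triple bond to N2.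

Counted from the minimum at the reactant end of the path: electronic energies, gas phase, geometries from B3LYP-D3(BJ)/def2-SVP throughout. This step's barrier reads 84.2 kcal/mol at B3LYP-D3(BJ)/def2-SVP and 80.2 kcal/mol at ωB97M-V/def2-TZVP, a move by -4.0 kcal/mol. Of its class 36 steps are computed alike: for them that move has a median of -2.5 kcal/mol, and eight of ten lie between -4.3 kcal/mol and +1.8 kcal/mol: this step lies inside that span. The class moves by -2.5 kcal/mol in the median, by less than its allowance; on a single step the median may help or not; for a next step of this class computed alike, add the class's median to its barrier at B3LYP-D3(BJ)/def2-SVP and allow 4.3 kcal/mol either way for the barrier at ωB97M-V/def2-TZVP: in the class itself that held for eight of ten or more of the steps. Left as it stands, this step's 84.2 kcal/mol at B3LYP-D3(BJ)/def2-SVP lies 4.0 kcal/mol from its barrier at ωB97M-V/def2-TZVP; once the median is added the distance is 1.5 kcal/mol (the sum: 81.7 kcal/mol): within the allowance. This step belongs to the 36 steps counted.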